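`O=[S:6]1CCCC1.C[C:8](=[O:3])[O:4][OH:5]`

The bonds to make are S6-O5 and H5-O3, the bonds to break are O5-H5 and O5-O4, and all four sit in this reaction: `O=[S:6]1CCCC1.C[C:8](=[O:3])[O:4][OH:5]>>O=[S:6]1(=[O:5])CCCC1.C[C:8]([OH:3])=[O:4]`. As drawn, from left to right, this step is an oxidation of a sulfoxide to a sulfone by a peracid.

Take the partners one at a time. The sulfoxide `O=[S:6]1CCCC1` is a five-membered ring: four methylene groups closed by one sulfur atom. That sulfur is S6, and outside the ring it carries one oxygen, drawn with a double bond. Each ring neighbour of S6 is a methylene carbon, so the reacting sulfur bears nothing beyond the ring and that oxygen.

The peracid `C[C:8](=[O:3])[O:4][OH:5]` is an open chain. C8 bears a methyl group, the doubly bonded O3 and the singly bonded O4. O4 is tied to O5, and O5 carries H5, the one hydrogen at the peroxide end. The named atoms of the peracid run in a line: O3, C8, O4, O5, H5.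

Now walk through the changes with the drawing in hand. S6-O5 forms, so the sulfur takes up O5 from the peracid. O5-O4 breaks, and the peroxide link is gone. O5-H5 breaks, and H5 leaves the oxygen that goes over to sulfur. H5-O3 forms, so the hydrogen ends up on the oxygen that was the carbonyl oxygen of the peracid. That makes two bonds formed and two broken.

The carbon between the two oxygens changes its drawn bonds as well. C8-O3 drops to a single bond, and O4-C8 rises to a double bond. The oxygen that stood in the peroxide link is now the carbonyl oxygen, and the old carbonyl oxygen is now a hydroxyl oxygen.

The products read straight off the drawing. The sulfone `O=[S:6]1(=[O:5])CCCC1` keeps the five-membered ring. In it S6 carries two oxygens, the unlabelled one of the sulfoxide and O5. Acetic acid `C[C:8]([OH:3])=[O:4]` has C8 bearing the methyl group, the doubly bonded O4 and O3 with the former H5 on it. The four methylene groups and the methyl group are drawn alike on both sides.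

How far a bond has come means the share that it has made of its change in Wiberg bond order between the path's two ends; energies are electronic, at B3LYP-D3(BJ)/def2-SVP, in the gas phase, counted from the complex of the two partners. This step's barrier is 12.2 kcal/mol and its reaction energy -63.6 kcal/mol. The saddle point in numbers: S6-O5 2.11 Å (bond order 0.34), H5-O3 1.68 Å (bond order 0.13), O5-H5 1.00 Å (bond order 0.73) and O5-O4 1.80 Å (bond order 0.51). The 47 steps of its class, computed alike, have a median of 24% for how far the four forming and breaking bonds have come at the saddle point, and eight of ten lie between 21% and 26%; here it is 24% on the mean: this step lies inside that span. Cut in two at their median reaction energy, -64.1 kcal/mol, these steps part so: the more downhill half has its saddle points at a median of 23%, the other half at 25%: 2 points apart, the more downhill half the less far along, but step by step the tie is weak (a correlation of +0.46 between reaction energy and progress; under +0.50): in this class the two halves do not part clearly; this step is of the less downhill half. Its class beside two others computed alike, in the order of their median reaction energies; each gives that median and the median of how far the bonds have come at the saddle points: this step's own class, 47 steps: -64.1 kcal/mol, 24%; 48 steps of the kind an uncatalysed four-centre hydrosilylation of an imine: -28.6 kcal/mol, 46%; 213 steps of the kind a 1,5-shift of an acyl group between the two oxygens of an enol ester of a 1,3-dicarbonyl compound: +0.2 kcal/mol, 50%. Eight of ten or more of the steps of this step's class keep within 3 points of its median; allow for as much on a next step of the class. Oxidised sulfur needs a larger basis than def2-SVP. This step's reaction energy is better taken from ωB97M-V/def2-TZVP, which on the same geometries gives -78.4 kcal/mol. At ωB97M-V/def2-TZVP the median reaction energy for this step's class would be about -78 kcal/mol in place of -64.1 kcal/mol.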